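Which bonds have to be made and broken in `C[C:1](C)=[C:6]=O.c1coc([C:7]#[CH:4])c1>>C[C:1]1(C)[C:6](=O)[CH:4]=[C:7]1c1ccco1`? Two bonds form, C1-C7 and C6-C4, and none breaks outright. C1-C6 drops to a single bond, and C4-C7 drops to a double bond. As drawn, from left to right, this step is a [2+2] cycloaddition of a ketene with an alkyne to a cyclobutenone.

What is each molecule? The ketene is dimethylketene, `C[C:1](C)=[C:6]=O`: a chain of C1, C6 and an oxygen atom, joined by two double bonds. The alkyne is an ethynylfuran, `c1coc([C:7]#[CH:4])c1`: a furan ring that carries the triple bond between C7 and C4.

What sits at the reacting atoms? C1 carries two methyl groups and is double-bonded to C6. C6 carries the oxygen and has no hydrogen. C7 carries the furan ring, attached through the ring carbon next to the ring oxygen. C4 stands at the end of the alkyne and carries one hydrogen.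

Which atom of one molecule is joined to which atom of the other? C1, with its two methyl groups, is joined to C7, the alkyne carbon that bears the furan ring. C6, the carbon bonded to oxygen, is joined to C4, the alkyne carbon that bears the hydrogen.

What is new in the product? `C[C:1]1(C)[C:6](=O)[CH:4]=[C:7]1c1ccco1` holds a four-membered ring of C1, C6, C4 and C7. In that ring, C1 is a saturated carbon with both methyl groups, C6 is a ketone carbon, and the double bond links C4, with its hydrogen, to C7, with the furan ring.

Counted from the separated molecules: electronic energies, gas phase, geometries from B3LYP-D3(BJ)/def2-SVP throughout. 14.4 kcal/mol at B3LYP-D3(BJ)/def2-SVP, 22.2 kcal/mol at ωB97M-V/def2-TZVP: this step's barrier moves by +7.8 kcal/mol between the two. The 70 steps of its class computed alike show +6.7 kcal/mol in the median for that change, eight of ten between +5.8 kcal/mol and +8.1 kcal/mol: this step lies inside that span. The barrier at B3LYP-D3(BJ)/def2-SVP with the class's median added came within 1.4 kcal/mol of the barrier at ωB97M-V/def2-TZVP in eight of ten or more of these steps: allow for as much on a next step of the class. This step's own sum, 21.1 kcal/mol, misses its barrier at ωB97M-V/def2-TZVP by 1.1 kcal/mol: within the allowance; without the median added the miss is 7.8 kcal/mol; this step is itself among the 70 steps counted.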